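`CC[C:8]#[N+:4][N-:2]C.CCC[C:7]#[N:6]`

An ethyl group sits on C8 and a methyl group on N2, at the two ends of one molecule; a propyl group sits on C7 of the other. The reaction as drawn is `CC[C:8]#[N+:4][N-:2]C.CCC[C:7]#[N:6]>>CCC[c:7]1[n:2](C)[n:4][c:8](CC)[n:6]1`.

As drawn, from left to right, this step is a 1,3-dipolar cycloaddition of a nitrile imine to a nitrile.

What are the two molecules on the left? The nitrile imine `CC[C:8]#[N+:4][N-:2]C` is a chain of three reacting atoms, C8, N4 and N2, with a triple bond from C8 to N4, a formal positive charge on N4 and a formal negative charge on N2. The nitrile `CCC[C:7]#[N:6]` is a chain of four carbons that ends in the cyano group, with C7 triple-bonded to N6.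

What stands on the right? The product `CCC[c:7]1[n:2](C)[n:4][c:8](CC)[n:6]1` is one molecule with a five-membered ring of two carbons and three nitrogens. The ring holds, in order, C7, N2, N4, C8 and N6.

Which bonds are new? Two bonds form: C8-N6 and N2-C7.

Which bonds are gone? No bond breaks outright as drawn. C8-N4 drops to a double bond, and N6-C7 drops to a double bond. The formal charges on N4 and N2 are gone on the right.

All energies are electronic energies in the gas phase; by reaction energy is meant the difference between the separate, relaxed molecules of the two sides; one set of geometries, optimised at B3LYP-D3(BJ)/def2-SVP, serves both levels. This step's reaction energy is -83.6 kcal/mol at B3LYP-D3(BJ)/def2-SVP and -75.0 kcal/mol at B3LYP-D3(BJ)/def2-TZVP; that is a shift of +8.6 kcal/mol. In this class, with 63 steps counted, the shift has a median of +9.2 kcal/mol, eight of ten from +8.1 kcal/mol to +10.5 kcal/mol; among those counted, this step lies inside that span. For a further step of this class, add 9.2 kcal/mol to its reaction energy at B3LYP-D3(BJ)/def2-SVP to estimate the one at B3LYP-D3(BJ)/def2-TZVP, give or take 1.3 kcal/mol, that span's farthest reach from its median; it is the shift's spread that the margin measures: how near either level comes to the true value is another matter. Applied to this step, the rule turns -83.6 kcal/mol into -74.4 kcal/mol (plus 9.2 kcal/mol), against -75.0 kcal/mol at B3LYP-D3(BJ)/def2-TZVP; 0.6 kcal/mol apart, inside the margin.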